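Which groups sit on or next to the reacting atoms of `CCC(=O)[N-:3][N+:4](C)=[CH2:1].[CH:5]#[CH:2]>>CCC(=O)[N:3]1[N:4](C)[CH2:1][CH:5]=[CH:2]1`? Two molecules stand on the left. In the one with two nitrogens, a propanoyl group sits on N3, its carbonyl carbon bonded directly to that nitrogen, and N3 carries the formal negative charge. Next to it lies N4, which bears a methyl group and carries the formal positive charge. N4 is double-bonded to C1, a methylene end with two hydrogens and no other substituent. The other molecule is ethyne: C5 and C2 are joined by a triple bond, and each bears one hydrogen and nothing else.

As drawn, from left to right, this step is a 1,3-dipolar cycloaddition of an azomethine imine to an alkyne.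

Which atoms of the two molecules meet? The methylene end meets one carbon of ethyne, and the nitrogen with the propanoyl group meets the other. C1-C5 forms as a new carbon-carbon bond. N3-C2 forms as a new carbon-nitrogen bond.

Which of the bonds already present change? C1-N4 drops to a single bond. C5-C2 is a triple bond on the left and a double bond on the right. The bond between the two nitrogens is a single bond on both sides, and the propanoyl and methyl groups take part in no bond change as drawn.

What is new in the product? It holds a five-membered ring of N3, N4, C1, C5 and C2, with its one double bond between the two former ethyne carbons. Both formal charges are gone. N3 bears the propanoyl group and is bonded to C2, N4 bears the methyl group, C1 is a ring methylene, and C5 and C2 each bear one hydrogen.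

Counted from the separated molecules; in this class two molecules meet at the saddle point; all at B3LYP-D3(BJ)/def2-SVP in the gas phase, the geometries and harmonic frequencies too. Zero-point energy is what a molecule's vibrations keep at absolute zero; a barrier takes in its change from starting point to saddle point. 7.8 kcal/mol in electronic energy, 9.1 kcal/mol with zero-point energy: a correction of +1.3 kcal/mol. Over 54 counted reactions of the class: a median of +1.0 kcal/mol, +0.7 kcal/mol to +1.2 kcal/mol for four in five. What to try on a further reaction of the class: add 1.0 kcal/mol, allow a margin of 0.3 kcal/mol; at least four cases in five stayed inside that. Here: 8.8 kcal/mol by the sum, 9.1 kcal/mol by the calculation: 0.3 kcal/mol apart, inside the margin.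

How often such an estimate holds was counted on some computed cases of the class; for further cases it may hold less often.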